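Notes on the step `C[C:5](=O)[C@@H:3](O)/[C:8](C)=[CH:4]\C>>C[C:5](=O)[C@H:4](C)/[C:8](C)=[CH:3]\O`.

The forecaster thought of a shift of the acetyl group from one end of an allylic unit to the other. Reading the drawing for myself: C3 carries the hydroxyl and is bonded to C5, the carbonyl carbon of the acetyl group, and to C8. C8 carries a methyl group and a double bond to C4, and C4 has a methyl group of its own. On the product side C5 is bonded to C4, and C3 keeps its hydroxyl on a double bond to C8, which makes the product an enol. C3-C5 breaks, C5-C4 forms, C3-C8 rises to a double bond and C8-C4 drops to a single bond. The acetyl carbonyl is present on both sides, and no hydrogen moves. At the transition state the reacting atoms C3, C5, C4 and C8 form a ring of four atoms.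

The forecaster reasoned that a shift through such an arrangement would be intrinsically costly. It reasoned that the migrating carbon would have to bridge two termini poorly placed for simultaneous overlap. The forecaster thought that a push-pull effect would keep the cost from being prohibitive. The hydroxyl on C3 should donate electron density into the breaking bond, and the carbonyl oxygen on C5 should accept it. It expected the transition state to take on zwitterionic character in place of diradical character. The methyl groups on C8 and C4 should help somewhat as well. Even so the forecaster expected a barrier above typical pericyclic values.

For the geometry, C5 should stand roughly symmetrically over the allylic unit with two similar partial bonds. The forecaster reasoned that the hydroxyl push would assist the breaking bond, so C5-C4 should be marginally longer than C3-C5. The forecaster concluded that the transition state would be central.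

Now the calculation, geometry first. How long are the two partial bonds? Start with C3-C5 measuring 1.54 Å at the reactant end of the path. Next comes C3-C5 measuring 2.06 Å at the transition state; the forecast of 2.10 Å for C3-C5 came out 0.04 Å too long, which counts as a hit. For the bond being made, the calculation gives C5-C4 measuring 2.09 Å, and the forecast of 2.20 Å for C5-C4 came out 0.11 Å too long, which counts as a hit. Its finished form is C5-C4 measuring 1.52 Å at the product end of the path. Side by side, C5-C4 at the transition state, 2.09 Å, and C3-C5, 2.06 Å, are about the same.

How far has each bond come? By bond order is meant the Wiberg bond order in the IAO basis, by charge the IAO charge. The two partial bonds show C5-C4 with a bond order of 0.42 at the transition state and C3-C5 with a bond order of 0.41. Along the chain from C3 through C8 to C4, the optimised structure has C3-C8 with a bond order of 1.18 and C8-C4 with a bond order of 1.23. C5-C4 has covered 42% of the way to its product bond order, and C3-C5 has covered 57% of the way to its product bond order. At the transition state, C3-C5 is further along than C5-C4. On average the two forming and breaking bonds stand at 50% of their change in bond order at the transition state. The blind forecast that the transition state would be central holds: this is a central transition state. Along the path the bonds change in one stage. The motion across the saddle belongs to a single imaginary frequency of 657i cm-1. Of the stretching of the two forming and breaking bonds in the imaginary mode, C5-C4 makes up 54%.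

What do the three carbons carry? The acetyl carbon pairs C5 with a charge of 0.38 e at the reactant end of the path with C5 with a charge of 0.33 e at the transition state. The carbon that takes the acetyl group pairs C4 with a charge of -0.13 e at the reactant end of the path with C4 with a charge of -0.19 e at the transition state. The hydroxyl carbon pairs C3 with a charge of 0.05 e at the reactant end of the path with C3 with a charge of 0.03 e at the transition state.

Last come the energies. Energies are given in electronic energy at B3LYP-D3(BJ)/def2-SVP in the gas phase, unless something else is named, and a barrier is counted from the minimum at the reactant end of the path. The overall balance of the step is a reaction energy of -6.7 kcal/mol in electronic energy between the minima at the two ends of the path at B3LYP-D3(BJ)/def2-SVP in the gas phase. How high is the climb? The calculation arrives at a 55.8 kcal/mol barrier in electronic energy above the minimum at the reactant end of the path at B3LYP-D3(BJ)/def2-SVP in the gas phase, and the blind forecast of 36.0 kcal/mol for the barrier in electronic energy above the minimum at the reactant end of the path at B3LYP-D3(BJ)/def2-SVP in the gas phase came out 19.8 kcal/mol too low.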